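Which bonds have to be made and broken in `[CH3:7][OH:3].CCC/[N:5]=[CH:6]/c1ccccc1>>[CH2:7]=[O:3].CCC[NH:5][CH2:6]c1ccccc1`? As drawn, from left to right, this step is an uncatalysed transfer of two hydrogens from an alcohol to an imine. Two bonds form, H7-C6 and H3-N5, and two break, H7-C7 and O3-H3. Beside those four, C7-O3 rises to a double bond and C6-N5 drops to a single bond.

What does the alcohol bring? It is methanol: C7 carries O3 and three hydrogens, H7 among them, and O3 carries H3. You can see that the two hydrogens that leave sit on neighbouring atoms, one on carbon and one on oxygen.

And the imine? Its double bond joins N5 to C6. N5 carries a propyl group, a straight chain of three carbons, and bears no hydrogen. C6 carries a phenyl ring and one hydrogen. Each atom of that double bond receives one hydrogen: H3 passes from O3 to N5, and H7 passes from C7 to C6. Look at the pairing here: the hydrogen from oxygen ends on nitrogen, and the hydrogen from carbon ends on carbon. Every species as drawn is neutral, with no formal charge on any atom. The propyl chain and the phenyl ring appear unchanged on both sides.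

What is new on the right? One product is formaldehyde, where C7 keeps two hydrogens and is doubly bonded to O3. The other is a secondary amine, where N5 now bears the former H3 and C6 has become a methylene carbon bearing the former H7 beside the hydrogen it already had.

Electronic energies in the gas phase, barriers from the separated molecules; both levels on geometries from B3LYP-D3(BJ)/def2-SVP. This step's barrier reads 27.0 kcal/mol at B3LYP/def2-SVP and 20.5 kcal/mol at B3LYP-D3(BJ)/def2-SVP, a move by -6.5 kcal/mol. The 31 steps of its class computed alike show -6.7 kcal/mol in the median for that change, eight of ten between -9.0 kcal/mol and -5.8 kcal/mol: this step lies inside that span. The barrier at B3LYP/def2-SVP with the class's median added came within 2.3 kcal/mol of the barrier at B3LYP-D3(BJ)/def2-SVP in eight of ten or more of these steps: allow for as much on a next step of the class. For this step the sum is 20.3 kcal/mol and the barrier at B3LYP-D3(BJ)/def2-SVP 20.5 kcal/mol: 0.2 kcal/mol apart, within the allowance. On the same geometries the more reliable ωB97M-V/def2-TZVP gives this step a barrier of 30.8 kcal/mol.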